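What barrier and what transition state belong to the step `O=C[C:7]([CH:1]=[CH2:9])=[CH2:6].c1coc(C[CH:5]=[O:2])c1>>O=C[C:7]1=[CH:1][CH2:9][O:2][C@H:5](Cc2ccco2)[CH2:6]1`, and how does a forecast from the structures alone compare with the calculation?

The forecaster could see the structures, the bonds that change, the level and the medium, and it could see no computed number. The step drawn here, read from left to right, is a hetero-Diels-Alder reaction of a diene with a heterodienophile. Partner A is `[CH2:9]=[CH:1][C:7](=[CH2:6])C=O`, which bears C1, C6, C7 and C9, and partner B is `[O:2]=[CH:5]Cc1ccco1`, which bears O2 and C5. C7 carries the formyl group, and C5 carries the furylmethyl arm. C6 bonds to C5 and C9 bonds to O2, so C6-C5 and C9-O2 form and a six-membered ring closes. In the same step, C6-C7, C1-C9 and C5-O2 drop to single bonds and C7-C1 rises to a double bond.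

The forecaster reasoned that the formyl group on C7 should concentrate the frontier orbitals of the diene at C6. It expected C6 to pair with the electrophilic carbonyl carbon C5 and that bond to be the shorter of the two forming bonds. It reasoned that O2 would have to reach the remote terminus C9. The forecaster concluded that this bond should be longer and looser. The forecaster thought carbonyl partners poor in uncatalysed cycloadditions and it judged that the furylmethyl arm would offer no activation. The forecaster expected the barrier of a neutral reaction between two unactivated carbonyl partners. The forecaster inferred that the transition state should sit midway along the path.

Turning to the calculation, what follows is electronic energy at ωB97M-V/def2-TZVP on geometries from B3LYP-D3(BJ)/def2-SVP in the gas phase, with each barrier counted from the separated molecules, wherever nothing else is named. The path computed for this step runs through the exo saddle point. How high is the climb? One set of structures, the saddle point and the minima on both sides as optimised at B3LYP-D3(BJ)/def2-SVP, gives a barrier in electronic energy above the separated molecules in the gas phase of 17.7 kcal/mol at B3LYP-D3(BJ)/def2-SVP, 20.2 kcal/mol at M06-2X/6-31G(d), 18.4 kcal/mol at PBE0-D3(BJ)/def2-TZVP, 22.9 kcal/mol at ωB97X-D/6-311+G(d,p) and 23.5 kcal/mol at ωB97M-V/def2-TZVP. The blind forecast of 27.0 kcal/mol for the barrier in electronic energy above the separated molecules at ωB97M-V/def2-TZVP//B3LYP-D3(BJ)/def2-SVP in the gas phase came out 3.5 kcal/mol too high. The product side comes with a -33.7 kcal/mol reaction energy between the separate, relaxed molecules of the two sides, in electronic energy at ωB97M-V/def2-TZVP//B3LYP-D3(BJ)/def2-SVP in the gas phase. The path runs in one stage, and the saddle point has a single imaginary frequency of 534i cm-1.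

What does each partner pay at the saddle point? The 24.4 kcal/mol of electronic energy to distort partner A, the 14.1 kcal/mol of electronic energy to distort partner B and the electronic interaction energy of -20.8 kcal/mol between them add up to the barrier of 17.7 kcal/mol in electronic energy above the separated molecules at B3LYP-D3(BJ)/def2-SVP in the gas phase. Which frontier pairing is the closer? The gap from the HOMO of partner B to the LUMO of partner A at B3LYP-D3(BJ)/def2-SVP, 3.9 eV, is smaller than the gap from the HOMO of partner A to the LUMO of partner B at B3LYP-D3(BJ)/def2-SVP, 6.0 eV.

Now the geometry of the two forming bonds. The optimised structure has a C6-C5 distance of 2.08 Å at the transition state. The forecast of 2.12 Å for C6-C5 came out 0.04 Å too long, which counts as a hit. On the oxygen side, the saddle point shows a C9-O2 distance of 2.05 Å. The forecast of 2.30 Å for C9-O2 came out 0.25 Å too long. The optimised product has a C6-C5 distance of 1.53 Å at the product end of the path and a C9-O2 distance of 1.40 Å.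

How far have the bonds come? For this question, charges are IAO charges and bond orders are Wiberg bond orders in the IAO basis, at B3LYP-D3(BJ)/def2-SVP. The partners also exchange charge. Partner A has given up 0.16 e of charge at the transition state, and partner B has taken up 0.16 e of charge at the transition state. The diene frame shows a C7-C1 bond order of 1.35 at the transition state, a C6-C7 bond order of 1.39 and a C1-C9 bond order of 1.48. The carbonyl unit of partner B has a C5-O2 bond order of 1.47. The two new bonds stand at a C6-C5 bond order of 0.44 and a C9-O2 bond order of 0.35. On average the two forming bonds stand at 40% of their change in bond order. The blind forecast that the transition state would be central does not hold: the transition state is early.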